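Begin with the ring of atoms in which the bonds change, and find it in the step as drawn: `Fc1cccc([C@@H:7]([CH:4]=[CH2:3])[O:6][C:9](C(Cl)(Cl)Cl)=[NH:8])c1>>Fc1cccc(/[CH:7]=[CH:4]/[CH2:3][NH:8][C:9](C(Cl)(Cl)Cl)=[O:6])c1`. The step drawn here, read from left to right, is a [3,3]-sigmatropic rearrangement of an allylic imidate to an amide (the Overman type).

Where does that ring lie? Walk along the reactant from its nitrogen: N8, C9, O6, C7, C4, C3. As drawn, this is an open chain of six atoms, with a double bond at each end of it, one between N8 and C9 and one between C4 and C3. At the saddle point the reacting atoms form a ring of six, and its shape is a chair: they lie roughly as in the chair form of cyclohexane, and you can keep that picture in mind as you read the labels.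

Which bonds change? One bond forms and one breaks. N8-C3 forms, and this joins the nitrogen to the terminal carbon of the vinyl group. O6-C7 breaks, and this parts the oxygen from the benzylic carbon. Now look at the atoms between them. C9-O6 rises to a double bond, and N8-C9 drops to a single bond, which turns the imidate into an amide. On the carbon side, C7-C4 rises to a double bond, and C4-C3 drops to a single bond.

What does this step carry at its reacting atoms? C9 bears a trichloromethyl group, on both sides of the arrow, so three chlorine atoms stand on the carbon next to C9. N8 carries one hydrogen on both sides as well. C7 bears a hydrogen and a benzene ring, and that ring has a fluorine atom meta to C7. C4 carries one hydrogen, and C3 is a bare methylene end with no substituent. In the reactant C7 is a stereocentre, as drawn. In the product it is an alkene carbon, the double bond between C7 and C4 is drawn trans, and the molecule has no stereocentre left.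

How far a bond has come means the share that it has made of its change in Wiberg bond order between the path's two ends; energies are electronic, at B3LYP-D3(BJ)/def2-SVP, in the gas phase, counted from the minimum at the reactant end of the path. The barrier comes to 26.0 kcal/mol, the reaction energy to -23.8 kcal/mol. At the saddle point N8-C3 measures 2.37 Å (bond order 0.21) and O6-C7 measures 2.01 Å (bond order 0.34). At the saddle point the two forming and breaking bonds have come 41% of their way on the mean; its class, 221 steps computed alike, has a median of 44%, with eight of ten from 41% to 47%: this step lies at the lower edge of that span, within a point of its end. Cut in two at their median reaction energy, -20.4 kcal/mol, these steps part so: the more downhill half has its saddle points at a median of 43%, the other half at 46%: 3 points apart, the more downhill half the less far along, but step by step the tie is weak (a correlation of +0.46 between reaction energy and progress; under +0.50): in this class the two halves do not part clearly; this step is of the more downhill half. Three classes, computed alike and ordered by their median reaction energies, each with that median and, behind it, the median of how far the bonds have come at its saddle points: 207 steps of the kind a 1,3-dipolar cycloaddition of a nitrile ylide to an alkyne: -86.8 kcal/mol, 19%; this step's own class, 221 steps: -20.4 kcal/mol, 44%; 81 steps of the kind a 1,5-electrocyclisation of a vinyldiazo compound to a 3H-pyrazole: -4.2 kcal/mol, 41%. In 0 of every 100 steps of this step's class the bond that stands in N8-C3's place is further along at the saddle point than the one in O6-C7's, in 94 the other way round; in 6 the two are level or no call can be made; in this step O6-C7 is the further along. Eight of ten or more of the steps of this step's class keep within 3 points of its median; allow for as much on a next step of the class. With the geometries unchanged, a better level, ωB97M-V/def2-TZVP, gives this step a barrier of 33.1 kcal/mol and a reaction energy of -19.1 kcal/mol. At ωB97M-V/def2-TZVP the median reaction energy for this step's class would be about -17 kcal/mol in place of -20.4 kcal/mol. At ωB97M-V/def2-TZVP the median reaction energy for the 1,5-electrocyclisation of a vinyldiazo compound to a 3H-pyrazole would be about -11 kcal/mol in place of -4.2 kcal/mol.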